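Let us start with what is drawn on the board. One partner is `[O-:6][N+:2]#[C:5]C(F)(F)F`: a linear carbon, nitrogen, oxygen unit in which C5 carries the trifluoromethyl group, N2 bears the formal positive charge and O6 the negative one. The other partner is `[CH2:7]=[C:8](CC)C(=O)OC`: C7 is a bare methylene end, and C8 carries both an ethyl group and the methyl ester group. In the product `CC[C@@:8]1(C(=O)OC)[CH2:7][C:5](C(F)(F)F)=[N:2][O:6]1` these five atoms sit in one ring. C5-C7 forms and O6-C8 forms, C5-N2 drops to a double bond, and C7-C8 drops to a single bond.

How high is the climb, judged from the structures alone? The forecaster reasoned that the trifluoromethyl group should make the first partner a stronger electrophile. It reasoned that the ester would leave the alkene short of electrons too, so the pairing should be less than ideal. The forecaster thought that the two groups on C8 would add to the cost of closing the bond to oxygen. It also expected some repulsion between the ester oxygens and the incoming oxygen in the s-cis arrangement. For the reaction energy, the forecaster argued that trading pi bonds for two sigma bonds should release much energy, trimmed by the expected loss of conjugation between ester and alkene.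

Now we need a convention: the level is ωB97M-V/def2-TZVP//B3LYP-D3(BJ)/def2-SVP in the gas phase and the energies are given in electronic energy, unless something else is named; a barrier is counted from the separated molecules. For the saddle point, with its ring of five reacting atoms, the calculation gives an 8.4 kcal/mol barrier in electronic energy above the separated molecules at ωB97M-V/def2-TZVP//B3LYP-D3(BJ)/def2-SVP in the gas phase. On that height, the blind forecast of 15.0 kcal/mol for the barrier in electronic energy above the separated molecules at ωB97M-V/def2-TZVP//B3LYP-D3(BJ)/def2-SVP in the gas phase was 6.6 kcal/mol too high. Across the whole step we find a -56.1 kcal/mol reaction energy in electronic energy between the separate, relaxed molecules of the two sides at ωB97M-V/def2-TZVP//B3LYP-D3(BJ)/def2-SVP in the gas phase. The blind forecast of -41.0 kcal/mol for the reaction energy in electronic energy between the separate, relaxed molecules of the two sides at ωB97M-V/def2-TZVP//B3LYP-D3(BJ)/def2-SVP in the gas phase was 15.1 kcal/mol too high.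

Next, where do we start counting? The two partners form a complex on their way in, and from there we have a 13.4 kcal/mol barrier in electronic energy above the complex of the two partners at ωB97M-V/def2-TZVP//B3LYP-D3(BJ)/def2-SVP in the gas phase.

Then we keep the geometries and change the level: the barrier in electronic energy above the separated molecules in the gas phase, always with the saddle point and the minima on both sides as optimised at B3LYP-D3(BJ)/def2-SVP, comes to 3.2 kcal/mol at B3LYP-D3(BJ)/def2-SVP, 9.1 kcal/mol at B3LYP/6-31G(d), 2.2 kcal/mol at B3LYP-D3(BJ)/6-31G(d), 8.3 kcal/mol at M06-2X/6-311+G(d,p) and 8.4 kcal/mol at ωB97M-V/def2-TZVP. Against the geometry's own level, in electronic energy in the gas phase, the change from B3LYP-D3(BJ)/def2-SVP to B3LYP/6-31G(d)//B3LYP-D3(BJ)/def2-SVP raises the barrier, counted from the separated molecules, by 5.8 kcal/mol. Likewise, in electronic energy in the gas phase, the change from B3LYP-D3(BJ)/def2-SVP to M06-2X/6-311+G(d,p)//B3LYP-D3(BJ)/def2-SVP raises the barrier, counted from the separated molecules, by 5.1 kcal/mol.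

The medium comes at the end of our round. For acetonitrile, going from the gas phase to the SMD (solvation model based on density) continuum model of acetonitrile at B3LYP-D3(BJ)/def2-SVP, in electronic energy, moves the barrier, counted from the separated molecules, by 0.2 kcal/mol, which counts as about the same. For toluene, going from the gas phase to the SMD (solvation model based on density) continuum model of toluene at B3LYP-D3(BJ)/def2-SVP, in electronic energy, moves the barrier, counted from the separated molecules, by 0.7 kcal/mol, which counts as about the same.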